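Bonds to make and break in `C/[CH:4]=[CH:9]/[CH:6]=[CH:7]\[C:2](c1ncco1)=[C:5]=O>>C[C@H:4]1[CH:9]=[CH:6][CH:7]=[C:2](c2ncco2)[C:5]1=O`: C5-C4 forms, and no bond breaks outright. The step drawn here, read from left to right, is a six-electron ring closure of a dienylketene to a cyclohexa-2,4-dienone. The reactant is an open carbon chain carrying one heterocycle as a substituent. Its ketene end is C5, double-bonded to oxygen and to C2. C2 also bears the oxazole ring, joined through the oxazole carbon that lies between nitrogen and oxygen. Along the chain, C2 is singly bonded to C7, C7 is double-bonded to C6, C6 is singly bonded to C9, and C9 is double-bonded to C4. C4 carries one hydrogen and a methyl group. The C9-C4 double bond is drawn trans, with the methyl group and C6 on opposite sides; the C7-C6 double bond is drawn cis, with C9 and C2 on the same side. The product is a six-membered carbocyclic ketone, with C5 as its carbonyl carbon. C5-C2 drops to a single bond. C2-C7 rises to a double bond, C7-C6 drops to a single bond, C6-C9 rises to a double bond, and C9-C4 drops to a single bond. C4 ends up as a stereocentre, bonded to hydrogen, the methyl group, C5 and C9. A reaction energy is the difference between the reactant and the product, each at its lowest located minimum; both levels are run on one set of geometries, from B3LYP-D3(BJ)/def2-SVP; the comparison is of electronic energies in the gas phase. From B3LYP-D3(BJ)/def2-SVP to B3LYP-D3(BJ)/def2-TZVP this step's reaction energy goes from -24.6 kcal/mol to -21.0 kcal/mol: the reaction energy shifts by +3.6 kcal/mol. Among the 127 steps counted for this class, the shift has its median at +3.3 kcal/mol; +2.5 kcal/mol to +4.2 kcal/mol holds eight of ten; this step is among those counted and lies inside that span. Given a further step of the class, its reaction energy at B3LYP-D3(BJ)/def2-SVP plus 3.3 kcal/mol stands for the one at B3LYP-D3(BJ)/def2-TZVP, allowing 0.9 kcal/mol (how far that span reaches from its median); the margin tells how well the one level can stand in for the other in this class, not how accurate either is. On this step: -24.6 kcal/mol plus 3.3 kcal/mol gives -21.3 kcal/mol; the value computed at B3LYP-D3(BJ)/def2-TZVP is -21.0 kcal/mol; the two values lie 0.3 kcal/mol apart, inside the margin.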